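As drawn, the reactant `C[c:9]1[c:5](O)[o:3][nH][c:6]1=O` is a five-membered ring. C9 carries a methyl group and sits between C5 and C6. C5 bears a hydroxyl group and is bonded to the ring oxygen O3. O3 is bonded in turn to the ring nitrogen, which carries a hydrogen and is joined to C6. C6 holds the exocyclic carbonyl oxygen. The products are `C[C:9]#[C:5]O`, which keeps C9 and C5 with their methyl and hydroxyl groups, and `O=[C:6]1N[O:3]1`, a three-membered ring made of C6, the nitrogen and O3. Three changes can be read off the drawings: C6-O3 forms, C6-C9 breaks and C5-O3 breaks. The reacting atoms C5, O3, C6 and C9 make up a ring of four atoms at the transition state.

What would one anticipate from the structures alone? The forecaster reasoned that the reactant gives up the delocalisation of its ring while both fragments are high in energy. It reasoned that the transition state should therefore lie late on the path. The forecaster mistook C5-O3 for the weakest link of the ring, which is in fact the N-O bond, and it thought that electrons pushed toward C5 and C9 could stabilise the cleavage of C5-O3. It expected this bond to lengthen first, and it expected O3 to swing over to C6 only afterward. The forecaster concluded that this asymmetry would give a path in two stages through one saddle point. The forecaster argued that the barrier should exceed that of ordinary pericyclic fragmentations.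

Two conventions are needed for the walk along the path. For the energies, energies are given in electronic energy at B3LYP-D3(BJ)/def2-SVP in the gas phase, unless something else is named, and a barrier is counted from the minimum at the reactant end of the path. For the electronic descriptors, charges are IAO charges and bond orders are Wiberg bond orders in the IAO basis.

The place to look near the reactant end is O3 and its distances to C5 and C6. In the calculation, 24% into the stretch of the path in which the bonds change, the electronic energy at B3LYP-D3(BJ)/def2-SVP in the gas phase stands at 61.8 kcal/mol above the minimum at the reactant end of the path; C6-O3 is 1.98 Å long (bond order 0.09), C6-C9 is 1.51 Å long (0.91), C5-O3 is 1.62 Å long (0.81).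

The next question is where the top of the path lies. The calculation places it as follows: the transition state comes at 68% of the stretch of the path in which the bonds change. On this matter, the blind forecast that the transition state would be late holds: judged by how far the bond changes have come, the transition state is late. The height of that point comes out as a barrier of 111.7 kcal/mol in electronic energy above the minimum at the reactant end of the path at B3LYP-D3(BJ)/def2-SVP in the gas phase. A single-point energy on the same geometry gives a barrier of 110.0 kcal/mol in electronic energy above the minimum at the reactant end of the path at ωB97M-V/def2-TZVP//B3LYP-D3(BJ)/def2-SVP in the gas phase. As to the height, the blind forecast of 66.0 kcal/mol for the barrier in electronic energy above the minimum at the reactant end of the path at B3LYP-D3(BJ)/def2-SVP in the gas phase came out 45.7 kcal/mol too low.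

What remains beyond the saddle point is the link between the two fragments, to be inspected near the product end. There, 98% into the stretch of the path in which the bonds change, the electronic energy at B3LYP-D3(BJ)/def2-SVP in the gas phase stands at 100.1 kcal/mol above the minimum at the reactant end of the path; C6-O3 is 1.35 Å long (bond order 0.97), C6-C9 is 2.18 Å long (0.16), C5-O3 is 2.63 Å long (0.01).

How are the bond changes ordered? For the two bonds that break, along the path C5-O3 changes before C6-C9. For the bonds at C6, along the path C6-C9 lags behind C6-O3. For the two bonds at O3, the blind forecast that C5-O3 would change before C6-O3 along the path has the numbers leaning in its favour: the bond orders near the reactant end put C5-O3 ahead, though the lead is not wide enough on every measure for a firm call. As to the profile of the path as a whole, the forecast that the path would run in two stages does not hold: the path runs in one stage.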